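`Clc1ccc([N:9]=[N+:7]=[N-:5])cc1.CO/[CH:2]=[CH:6]/[N+](=O)[O-]`

Let us start at the whiteboard with the ring of five atoms that the reacting atoms form: N9, N7 and N5 of the azide chain, then C2 and C6 of the alkene. The reaction as drawn is `Clc1ccc([N:9]=[N+:7]=[N-:5])cc1.CO/[CH:2]=[CH:6]/[N+](=O)[O-]>>CO[C@H:2]1[N:5]=[N:7][N:9](c2ccc(Cl)cc2)[C@@H:6]1[N+](=O)[O-]`. As drawn, from left to right, this step is a 1,3-dipolar cycloaddition of an azide to an alkene.

We read the left-hand side atom by atom. In `[N-:5]=[N+:7]=[N:9]c1ccc(Cl)cc1` the chain of three nitrogens starts at N9, which carries the benzene ring with chlorine para to it. It runs through N7, which bears the formal plus charge, and out to N5, which bears the formal minus charge. In `CO/[CH:2]=[CH:6]/[N+](=O)[O-]` the double bond joins C2, which carries the methoxy group, to C6, which carries the nitro group.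

Now the right-hand side. In `CO[C@H:2]1[N:5]=[N:7][N:9](c2ccc(Cl)cc2)[C@@H:6]1[N+](=O)[O-]` N9 is bonded to C6 and N5 is bonded to C2, so the chain and the alkene have closed into a five-membered ring. C2 keeps the methoxy group, C6 keeps the nitro group, and N9 keeps the chlorinated ring. N5 and N7 are joined by a double bond in that drawing, and N7 carries no formal charge there. Two bonds form, N9-C6 and N5-C2. C6-C2 drops to a single bond, and N9-N7 drops to a single bond as well.

Two matters stand open on our board: where along the path the transition state lies, and how high it stands. We fix our terms for both. Unless something else is named, an energy here is an electronic energy at B3LYP-D3(BJ)/def2-SVP in the gas phase and a barrier is counted from the complex of the two partners. The charges are IAO charges and the bond orders are of Wiberg's kind, in the IAO basis.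

We keep our eyes on N9 with C6 and on N5 with C2, and we take these atoms on the climb. The point at 23% of the stretch of the path in which the bonds change has an electronic energy at B3LYP-D3(BJ)/def2-SVP in the gas phase of 19.6 kcal/mol above the complex of the two partners, with 2.29 Å for N9-C6 (bond order 0.13), 2.30 Å for N5-C2 (0.16).

Where does the transition state lie? The transition state comes at 48% of the stretch of the path in which the bonds change.

How far have the bond changes come at that place? Judged by how far the bond changes have come, the transition state is early.

And how high does it stand? The climb comes out as a barrier of 25.0 kcal/mol above the complex of the two partners, in electronic energy at B3LYP-D3(BJ)/def2-SVP in the gas phase. Beside that figure we put a barrier of 28.4 kcal/mol above the complex of the two partners, in electronic energy at ωB97M-V/def2-TZVP//B3LYP-D3(BJ)/def2-SVP in the gas phase. The path runs in one stage.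

On the far side of the saddle point we look again at N9-C6 and N5-C2. The point at 77% of the stretch of the path in which the bonds change has an electronic energy at B3LYP-D3(BJ)/def2-SVP in the gas phase of 12.1 kcal/mol above the complex of the two partners, with 1.78 Å for N9-C6 (bond order 0.73), 1.71 Å for N5-C2 (0.78). The point at 77% of that stretch is not the path's end: its energy stands 26.6 kcal/mol above the minimum at the product end of the path. The calculation gives a reaction energy that comes to -14.5 kcal/mol between the minima at the two ends of the path, in electronic energy at B3LYP-D3(BJ)/def2-SVP in the gas phase.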